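A: Start with the drawn reactant, `CC(=O)c1ccc(/[CH:1]=[CH:4]/[CH2:3][B:8](Cl)Cl)cc1`. The dichloroboryl group sits on C3, and the 4-acetylphenyl group sits on C1, one end of the C1-C4 double bond. Its partner, `C[Si](C)(C)/[CH:1]=[CH:4]/[CH2:3][B:8](Cl)Cl`, carries a trimethylsilyl group on C1 and differs in nothing else.

B: And what happens to them?

A: The step is `CC(=O)c1ccc(/[CH:1]=[CH:4]/[CH2:3][B:8](Cl)Cl)cc1>>CC(=O)c1ccc([C@H:1]([CH:4]=[CH2:3])[B:8](Cl)Cl)cc1`, and the other member runs the same way. B8-C1 forms, B8-C3 breaks, C3-C4 gains double-bond character and C4-C1 drops to a single bond. The varied group stands on C1, the atom that receives boron.

B: What would one have said from the structures alone?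

A: The forecaster reasoned that the 4-acetylphenyl member would lose the conjugation between its ring and the double bond as C1 bonded to boron. It argued that this loss would push the barrier up. It thought that the trimethylsilyl group would give up little as C1 rehybridized and that silicon would accommodate the electron density arriving at C1. The forecaster expected the lower barrier for the trimethylsilyl member, and it guessed a size for the gap.

B: Now the two barriers.

A: The level is ωB97M-V/def2-TZVP//B3LYP-D3(BJ)/def2-SVP in the gas phase and the energies are given in electronic energy, unless something else is named; a barrier is counted from the reactant at its lowest located minimum. The blind forecast that the trimethylsilyl member would have the lower barrier holds: the barrier in electronic energy above the reactant at its lowest located minimum at ωB97M-V/def2-TZVP//B3LYP-D3(BJ)/def2-SVP in the gas phase for the trimethylsilyl member, 19.0 kcal/mol, is lower than that for the 4-acetylphenyl member, 22.4 kcal/mol.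

B: And the gap?

A: The barrier in electronic energy above the reactant at its lowest located minimum at ωB97M-V/def2-TZVP//B3LYP-D3(BJ)/def2-SVP in the gas phase of the 4-acetylphenyl member lies 3.4 kcal/mol above that of the trimethylsilyl member. The blind forecast of 3.0 kcal/mol for the gap by which the trimethylsilyl member would lie below the other, both barriers taken in electronic energy above the reactant at its lowest located minimum at ωB97M-V/def2-TZVP//B3LYP-D3(BJ)/def2-SVP in the gas phase, came out 0.4 kcal/mol too small, which counts as a hit.

B: Then the transition states. Take B8-C1, the bond on the atom that carries the varied group.

A: By bond order is meant the Wiberg bond order in the IAO basis, by charge the IAO charge, at B3LYP-D3(BJ)/def2-SVP. For this bond, the share of its change in bond order that B8-C1 has made at the transition state of the trimethylsilyl member, 58%, is smaller than that at the transition state of the 4-acetylphenyl member, 65%.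

B: And B8-C3, the bond that breaks?

A: B8-C3 has made 43% of its change in bond order at the transition state of the trimethylsilyl member, and B8-C3 has made 48% of its change in bond order at the transition state of the 4-acetylphenyl member. B8-C1 is further along than B8-C3 at the transition state of the trimethylsilyl member, and at the transition state of the 4-acetylphenyl member, B8-C3 is less advanced than B8-C1.

B: Where does the saddle point sit on the path?

A: The transition state is central in both members.

B: What about the charges on the reacting atoms?

A: The two members are about the same in the charge on B8 and the charge on C3, all at the transition state. The atom to look at is C1: the charge on C1 at the transition state of the 4-acetylphenyl member, -0.19 e, is more positive than that at the transition state of the trimethylsilyl member, -0.47 e.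

B: Where does the step end?

A: The reaction energy in electronic energy between the reactant and the product, each at its lowest located minimum at ωB97M-V/def2-TZVP//B3LYP-D3(BJ)/def2-SVP in the gas phase for the trimethylsilyl member, -4.9 kcal/mol, is lower than that for the 4-acetylphenyl member, 4.4 kcal/mol.

B: And the barriers at the geometry's own level?

A: The barrier in electronic energy above the reactant at its lowest located minimum at B3LYP-D3(BJ)/def2-SVP in the gas phase for the trimethylsilyl member, 21.2 kcal/mol, is lower than that for the 4-acetylphenyl member, 26.1 kcal/mol.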